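Notes to self, starting with the drawing and what sits at the reacting atoms: `C/[CH:4]=[CH:9]\Br.N#Cc1cccc([C:6](=[O:2])[O:3][OH:1])c1>>C[C@@H:4]1[C@H:9](Br)[O:1]1.N#Cc1cccc([C:6]([OH:2])=[O:3])c1`. As drawn, from left to right, this step is an epoxidation of an alkene by a peracid (the Prilezhaev reaction).

Left side, the alkene `C/[CH:4]=[CH:9]\Br`: C4 and C9 are joined by the double bond, C4 carries a methyl group and one hydrogen, and C9 carries a bromine and one hydrogen. The other left-hand molecule, `N#Cc1cccc([C:6](=[O:2])[O:3][OH:1])c1`, is a peracid on a benzene ring, with a cyano group meta to it. Its acid carbon C6 is doubly bonded to O2 and singly bonded to O3; O3 is bonded to O1, and O1 ends the chain with H1.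

Right side, `C[C@@H:4]1[C@H:9](Br)[O:1]1` is an epoxide: a three-membered ring of C4, C9 and O1, with the methyl group on C4 and the bromine on C9. The other product, `N#Cc1cccc([C:6]([OH:2])=[O:3])c1`, is meta-cyanobenzoic acid.

New on the product side are C4-O1 and C9-O1, which close the ring, and H1-O2. Gone are O1-O3 and O1-H1. O1 passes from O3 to the two alkene carbons, and H1 passes from O1 to O2. C4-C9 drops to a single bond. In the acid group, C6-O2 drops to a single bond and O3-C6 rises to a double bond. O3 is now the carbonyl oxygen, O2 the hydroxyl oxygen.

The energies are electronic, in the gas phase; the geometries come from B3LYP-D3(BJ)/def2-SVP and stay the same at both levels; by reaction energy is meant the difference between the separate, relaxed molecules of the two sides. The reaction energy of this step is -54.7 kcal/mol at M06-2X/def2-TZVP, -52.0 kcal/mol at ωB97M-V/def2-TZVP: a shift of +2.7 kcal/mol. For this class (503 counted steps), the median shift is +3.1 kcal/mol and eight of ten fall between +2.5 kcal/mol and +3.8 kcal/mol; this step is among those counted and lies inside that span. For a further step in this class, its reaction energy at M06-2X/def2-TZVP plus 3.1 kcal/mol stands for the one at ωB97M-V/def2-TZVP, give or take 0.7 kcal/mol (how far that span reaches from its median); that margin is on the change of level alone. Worked on this step, -54.7 kcal/mol plus 3.1 kcal/mol makes -51.6 kcal/mol, where ωB97M-V/def2-TZVP gives -52.0 kcal/mol, a gap of 0.4 kcal/mol, inside the margin.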